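Look at the groups around the reacting atoms in `c1(N(C[CH:1]=[CH2:6])C(=O)c2c(Cl)cccc2)[c:4]n(nc1C(NC)=O)C>>C1N(C(c2c(cccc2)Cl)=O)c2c(C(NC)=O)nn([c:4]2[C@@H:1]1[CH2:6])C`. C4 is a bare carbon of the pyrazole ring, next to the ring nitrogen that carries the methyl group. Its other neighbour on the ring bears the amide nitrogen, which holds both the ortho-chlorobenzoyl group and the allyl arm. C1 is the inner alkene carbon of that arm, and C6 is its methylene end. One bond forms, C1-C4, and C6-C1 becomes a single bond.

The step is a closure of a five-membered ring by an aryl radical at an allyl group.

The forecaster pictured a very reactive radical at C4 with its unpaired electron in an in-plane orbital. It expected an early transition state with a long forming bond, since a strong sigma bond would be gained at the cost of a pi bond. The forecaster thought the five-membered ring would splay its outer bonds apart, so that reaching the alkene would cost more than on a benzene ring. The forecaster argued that the amide nitrogen would keep its planar conjugation with the carbonyl, and that the ortho-chlorobenzoyl group would restrict the allyl arm. Freezing the rotations of that arm should add a further free-energy penalty. The forecaster concluded that these effects would raise the barrier without making the step slow, and that the constraint would make the forming bond slightly tighter.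

The computation returns C1-C4 measuring 2.23 Å at the transition state and a C6-C1 distance of 1.36 Å at the saddle. As for the forming bond, the guess of 2.27 Å for C1-C4 ended up 0.04 Å too long. The yardsticks for the alkene bond are a C6-C1 distance of 1.32 Å at the path's start and a C6-C1 distance of 1.48 Å at the path's end. The new ring bond in the product comes out as a C1-C4 distance of 1.50 Å at the product end.

The source of structures and energies is a neural network potential named OrbMol v2. For the energies, barriers count from the minimum at the start of the path, in gas-phase free energy (298 K, 1 atm, Grimme's treatment of low modes). The ring closure has a barrier that comes to 6.0 kcal/mol. The blind guess of 8.5 kcal/mol for the barrier was 2.5 kcal/mol too high. For the whole step there is a -26.8 kcal/mol reaction energy from one end of the path to the other. The path was traced from one starting conformer. The potential was fitted to ωB97M-V/def2-TZVPD.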